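At the reactant end of the path nothing has been redrawn yet, and the whole change stands in one line: `C/[N:6]=[N+:8](\C)[N-:4]C(=O)C(F)(F)F.FC[C:1]#[CH:2]>>C[N:6]1[N:8](C)[N:4](C(=O)C(F)(F)F)[CH:2]=[C:1]1CF`. The step drawn here, read from left to right, is a 1,3-dipolar cycloaddition of an azimine to an alkyne.

A sceptic reads the labels and takes nothing else on trust to begin with. N6 carries a methyl group and is drawn double to N8. N8 carries another methyl group and the formal plus charge. N4 carries the formal minus charge and the trifluoroacetyl group, and a single bond joins it to N8. In the other molecule, C1 carries the fluoromethyl group, C2 carries a hydrogen, and C1-C2 is a triple bond.

Now the right-hand side of the line. N6-C1 is a new bond and N4-C2 is a new bond, so two bonds form, and the atoms N6, N8, N4, C2 and C1 make up a five-membered ring. C1 is joined to N6, C2 is joined to N4, and N8 takes no new bond. N6-N8 drops to a single bond. C1-C2 is drawn double on this side. The ring as drawn carries no formal charge.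

Distances, heights and places on the path are for the calculation to supply. The level is B3LYP-D3(BJ)/def2-SVP in the gas phase and the energies are given in electronic energy, unless something else is named; a barrier is counted from the complex of the two partners. By bond order is meant the Wiberg bond order in the IAO basis, by charge the IAO charge.

Where do the atoms of N6-C1 and N4-C2 stand near the start of the stretch? At 2% of the stretch of the path in which the bonds change the electronic energy at B3LYP-D3(BJ)/def2-SVP in the gas phase is 7.9 kcal/mol above the complex of the two partners, with N6-C1 at 2.64 Å (bond order 0.06), N4-C2 at 2.54 Å (0.06).

Where does the transition state lie? The transition state lies at 41% of the stretch of the path in which the bonds change.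

How high is that point? The calculation gives a 16.2 kcal/mol barrier in electronic energy above the complex of the two partners at B3LYP-D3(BJ)/def2-SVP in the gas phase. Beside it stands an 18.3 kcal/mol barrier in electronic energy above the complex of the two partners at ωB97M-V/def2-TZVP//B3LYP-D3(BJ)/def2-SVP in the gas phase.

How far have the bond changes come at that point? Judged by how far the bond changes have come at the transition state, 31% on average (under 40% early, over 60% late), the transition state is early; the per cent of the stretch says where it lies on the way, which is another measure. Along the path the bonds change in one stage.

And what do N6-C1 and N4-C2 look like towards the close of the stretch? At 96% of the stretch of the path in which the bonds change the electronic energy at B3LYP-D3(BJ)/def2-SVP in the gas phase is 31.1 kcal/mol below the complex of the two partners, with N6-C1 at 1.50 Å (bond order 1.03), N4-C2 at 1.51 Å (0.94). At 96% of that stretch the path is not yet at its end: the energy there lies 19.2 kcal/mol above the minimum at the product end of the path. The calculation closes with a reaction energy in electronic energy between the minima at the two ends of the path at B3LYP-D3(BJ)/def2-SVP in the gas phase that comes to -50.3 kcal/mol.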